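The forecaster could see the structures, the level of the calculation and the bonds that change; it could see none of the computed numbers. The reaction as drawn is `COc1cc(ccc1)[C@H]1[N:6](C2CCCCC2)COC[C@H]1OC.c1cc([CH2:2][Br:1])ccc1F>>COc1cccc([C@@H]2[C@H](OC)COC[N@+:6]2(C2CCCCC2)[CH2:2]c2ccc(F)cc2)c1.[Br-:1]`. What happens here is a substitution of halide by a tertiary amine. C2, the methylene carbon of the fluorobenzyl bromide, carries Br1 and a ring with fluorine in the para position. N6 is a ring nitrogen bearing a cyclohexyl group; its ring neighbours are a carbon that bears the methoxyphenyl group and a methylene carbon joined to the ring oxygen. N6-C2 forms and C2-Br1 breaks, so the product carries a formal positive charge on N6 beside a bromide anion.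

The forecaster reasoned that two neutral partners would have to separate charge here, and that this should cost energy. The aryl ring on C2 was expected to help by conjugating with the attacked carbon, and bromide should leave with ease. The forecaster judged N6 a poor nucleophile, since a cyclohexyl group and a neighbouring aryl-bearing carbon would hem it in. The ring oxygen was expected to draw electron density from the nitrogen lone pair. Stabilising contacts between the two partners were expected to be partly lost at the transition state, while attraction within the developing ion pair should offset part of that. The forecaster concluded with one figure for the barrier. The forecaster reasoned that the need for enough charge separation should stretch C2-Br1 well beyond its normal length. It expected the forming N6-C2 bond to stay somewhat long, because of the groups around N6 and a benzylic carbon able to tolerate a cation-like arrangement.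

Behind the structures and energies stands OrbMol v2, a neural network potential. Energies are gas-phase electronic energy, measured from the complex of both partners, except where stated. For this step the computation yields a barrier that comes to 34.8 kcal/mol. The blind forecast of 23.0 kcal/mol for the barrier lies 11.8 kcal/mol under the calculated value. One initial conformer stands behind the barrier.

Now the geometry around the reacting carbon, which shows an angle N6-C2-Br1 of 149° at the saddle point. GFN2-xTB supplied both the charges and the Wiberg bond orders. The two changing bonds carry an N6-C2 bond order of 0.36 in the transition structure and a C2-Br1 bond order of 0.42. The reactant has C2-Br1 measuring 1.96 Å in the path's first minimum, and the optimised saddle point shows a C2-Br1 separation of 2.68 Å in the transition structure. The forecast of 2.55 Å for C2-Br1 is 0.13 Å shorter than the calculated value. The product has N6-C2 measuring 1.53 Å at the path's end, and the computed saddle point has an N6-C2 distance of 2.00 Å in the transition structure. The guess of 2.10 Å for N6-C2 is 0.10 Å longer than the calculated value. The potential stands in for ωB97M-V in def2-TZVPD.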